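The bonds to be made and broken can be read off `Clc1ccc([C:2]2=[CH:9][CH2:3]C[CH2:1]2)cc1>>Clc1ccc([C:2]2=[CH:1]C[CH:3]=[CH:9]2)cc1.[H][H]`: H3-H1 has to be made, and H3-C3 and C1-H1 have to be broken. As drawn, from left to right, this step is a loss of dihydrogen from a five-membered ring (a 1,4-elimination across the ring).

The starting material is a cyclopentene with a para-chlorophenyl group on one alkene carbon. Going round the ring from that carbon, C2, the atoms are C9, C3, an unlabelled methylene carbon and C1, and C1 is bonded to C2. C2 carries the aryl group and has no hydrogen. C9 carries one hydrogen and is double-bonded to C2. C3 and C1 are both methylene carbons with two hydrogens each, and the unlabelled methylene stands between them. H3 is one of the two hydrogens on C3, and H1 is one of the two on C1. The chlorine stands on the aryl ring, which holds no labelled atom. The five-membered ring is all carbon, and no charge is drawn anywhere in the molecule.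

The two hydrogens that are lost come from two different ring carbons, and H3-H1 forms as a separate molecule of dihydrogen. Three carbon-carbon bonds of the ring change as well. C3-C9 rises to a double bond, C2-C1 rises to a double bond, and C9-C2 drops to a single bond. The unlabelled methylene takes part in none of these changes and keeps both its hydrogens.

The new organic molecule is an aryl-substituted cyclopentadiene, with two ring double bonds joined through C9-C2; C1, C3 and C9 each bear one hydrogen, and C2 bears the aryl group.

Geometries from B3LYP-D3(BJ)/def2-SVP; on them electronic energies in the gas phase, barriers from the reactant at its lowest located minimum. This step's barrier reads 61.2 kcal/mol at B3LYP-D3(BJ)/def2-SVP and 64.6 kcal/mol at ωB97M-V/def2-TZVP, a move by +3.4 kcal/mol. The class's own record, 149 steps computed alike: a median move of +2.8 kcal/mol, eight of ten from +2.2 kcal/mol to +3.6 kcal/mol: this step lies inside that span. The barrier at B3LYP-D3(BJ)/def2-SVP with the class's median added came within 0.8 kcal/mol of the barrier at ωB97M-V/def2-TZVP in eight of ten or more of these steps: allow for as much on a next step of the class. On this step itself 61.2 kcal/mol with the median added gives 64.0 kcal/mol, 0.6 kcal/mol from the 64.6 kcal/mol at ωB97M-V/def2-TZVP: within that allowance.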